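What sits on the reacting atoms of `C=CC[N+:1](=[CH2:4])[O-:9].C[C:5]#[C:6]C=O>>C=CC[N:1]1[CH2:4][C:6](C=O)=[C:5](C)[O:9]1`? As drawn, from left to right, this step is a 1,3-dipolar cycloaddition of a nitrone to an alkyne.

In the nitrone `C=CC[N+:1](=[CH2:4])[O-:9]`, N1 is bonded to the allyl group, to C4 and to O9. N1 carries the formal positive charge and O9 the formal negative charge. C4 is a methylene end, with two hydrogens and a double bond to N1. The carbon-carbon double bond of the allyl group lies outside the reacting atoms and stands unchanged in the product.

What does the other molecule bring? The alkyne `C[C:5]#[C:6]C=O` has its triple bond between C5 and C6, and neither carbon bears a hydrogen. C5 carries a methyl group. C6 carries an aldehyde group, attached through the carbonyl carbon.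

Which atoms meet? The labels pair C4 with C6 and O9 with C5. The methylene end of the nitrone joins the alkyne carbon that bears the aldehyde group, and the nitrone oxygen joins the carbon that bears the methyl group. Two bonds form: C4-C6 and O9-C5.

Which drawn bonds lose order? C4-N1 drops to a single bond, and C6-C5 drops to a double bond.

What is new in the product `C=CC[N:1]1[CH2:4][C:6](C=O)=[C:5](C)[O:9]1`? It holds a five-membered ring of N1, C4, C6, C5 and O9, with one carbon-carbon double bond in the ring and no formal charge. N1 keeps the allyl group, C6 the aldehyde group and C5 the methyl group, while C4 is now a ring methylene and O9 links N1 to C5.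

Gas phase, electronic energies, barriers from the complex of the two partners; the geometries come from B3LYP-D3(BJ)/def2-SVP. Counted from the separated molecules this step's barrier at B3LYP-D3(BJ)/def2-SVP is 1.6 kcal/mol: the two first bind to a complex 10.7 kcal/mol below them, and it is from that complex that the climb to the saddle point starts; so the barriers here count from it. The depth of the complex is no sharp number here: in a double-zeta basis close partners borrow each other's basis functions, and that lowers both the complex and the transition state by a few kcal/mol against the separated molecules.

The barrier of this step: 12.3 kcal/mol at B3LYP-D3(BJ)/def2-SVP; 14.3 kcal/mol at B3LYP-D3(BJ)/def2-TZVP; the move, +2.0 kcal/mol. In its class, 230 steps computed alike, the same change comes to +2.1 kcal/mol in the median and to between +1.3 kcal/mol and +2.6 kcal/mol in eight of ten: this step lies inside that span. In eight of ten or more of these steps the class's median, added to the barrier at B3LYP-D3(BJ)/def2-SVP, gave the barrier at B3LYP-D3(BJ)/def2-TZVP to within 0.8 kcal/mol: on a next step of the class computed alike allow for that much. For this step the sum is 14.4 kcal/mol and the barrier at B3LYP-D3(BJ)/def2-TZVP 14.3 kcal/mol: 0.1 kcal/mol apart, within the allowance; taken as it is, the barrier at B3LYP-D3(BJ)/def2-SVP misses that at B3LYP-D3(BJ)/def2-TZVP by 2.0 kcal/mol; this step is one of the 230 steps counted.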